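The bonds to be made and broken can be read off the labels of the drawn step: `C[N+:4](C)([C:9]1([CH3:3])CCCC1)[O-:7]>>C1CC[C:9](=[CH2:3])C1.C[N:4](C)[OH:7]`. As drawn, from left to right, this step is a Cope elimination. New on the product side is H3-O7; gone are H3-C3 and C9-N4, and C3-C9 rises to a double bond. On the left stands one molecule, an amine oxide built on a five-membered carbon ring. Its nitrogen, N4, carries a formal plus charge, and its oxygen, O7, carries a formal minus charge. N4 holds two methyl groups beside its bonds to O7 and to the ring carbon C9. C9 bears no hydrogen. H3 is one of the three hydrogens on the methyl carbon C3, and C3 and N4 are both bonded to C9, the carbon at which the nitrogen departs from the ring. On the right stand two neutral molecules. The hydrocarbon is methylenecyclopentane, with C3 as its methylene end and C9 as the ring end of its double bond. The other molecule is dimethylhydroxylamine, in which O7 bears the former H3 and the formal charges of N4 and O7 are gone. The level is B3LYP-D3(BJ)/def2-SVP in the gas phase, for geometries and harmonic frequencies too; a reaction energy here is the product side's energy less the reactant side's, taken between the separate, relaxed molecules of the two sides; throughout this class one molecule becomes two. The electronic reaction energy of this step, 6.9 kcal/mol, becomes 3.0 kcal/mol with zero-point energy: the correction amounts to -3.9 kcal/mol. Every vibration keeps some energy even at absolute zero, its zero-point energy; two molecules made from one have fewer vibrations together than the one had. Over 8,144 computed steps of every class in which one molecule becomes two (up to 24 non-hydrogen atoms), the median correction is -3.8 kcal/mol, four in five from -5.0 kcal/mol to -2.4 kcal/mol; for any such step of a class not counted here: take 3.8 kcal/mol off its electronic reaction energy; margin 1.4 kcal/mol. In this one class 66 steps are counted: median correction -4.0 kcal/mol, four fifths of them between -4.3 kcal/mol and -3.6 kcal/mol; the step told here stands inside that range. To estimate the reaction energy with zero-point energy of a further step of this class, take 4.0 kcal/mol off its electronic reaction energy and allow 0.4 kcal/mol (how far that range reaches from its median); a margin here is on the correction alone, not on the reaction energy's own accuracy. This step by the coarser rule: 3.1 kcal/mol, against 3.0 kcal/mol from the calculation, a gap of 0.1 kcal/mol, inside that rule's margin of 1.4 kcal/mol. The class's rule yields 6.9 kcal/mol less 4.0 kcal/mol, that is 2.9 kcal/mol, and leaves 0.1 kcal/mol to the computed 3.0 kcal/mol: inside the class's margin of 0.4 kcal/mol; on this step neither rule is the closer.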